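Three methyl groups and a methylene carbon sit on the silicon in this case, and a furan ring and a carbonyl oxygen sit on the neighbouring carbon of that methylene: `C[Si:1](C)(C)[CH2:7][C:6](c1ccco1)=[O:3]>>C[Si:1](C)(C)[O:3][C:6](c1ccco1)=[CH2:7]`. The furan ring is a five-membered ring with one oxygen atom, and it is joined to the rest of the molecule through the ring carbon next to that oxygen. In the reactant, `C[Si:1](C)(C)[CH2:7][C:6](=[O:3])c1ccco1`, Si1 carries the three methyl groups and C7. C7 stands between Si1 and C6 and bears two hydrogens. C6 bears O3 through a double bond and the furan ring through a single bond. O3 has C6 as its one neighbour, and the four atoms form the open chain Si1, C7, C6, O3.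

In the product, `[CH2:7]=[C:6]([O:3][Si:1](C)(C)C)c1ccco1`, Si1 is bonded to O3, and C7 is a methylene end doubly bonded to C6. Silicon thus starts with four carbon neighbours and ends with three carbon neighbours and one oxygen. C6 keeps three neighbours on both sides: O3, C7 and the ring carbon. Reading the two sides against each other, Si1-O3 forms and Si1-C7 breaks. In the same step, C7-C6 rises to a double bond and C6-O3 drops to a single bond. Neither side bears a formal charge, and both sides hold the same atoms, so the trimethylsilyl group shifts within one molecule, from carbon to oxygen. How high is the barrier to this shift?

No structure was relaxed in a solvent: each number there rests on single points at the gas-phase geometries and is set against the gas phase; energies are electronic, at B3LYP-D3(BJ)/def2-SVP, the barrier counted from the minimum at the reactant end of the path; 0.5 kcal/mol or less counts as about the same. For the shift of Si1 from C7 to O3, the calculation finds a barrier of 34.8 kcal/mol in the gas phase. For acetonitrile, the conductor-like model raises the barrier by 1.4 kcal/mol; SMD raises it by 1.0 kcal/mol. The furan ring and the three methyl groups stand outside the four bonds that change. For toluene, the conductor-like model raises the barrier by 0.7 kcal/mol; SMD raises it by 0.6 kcal/mol. In the conductor-like model the barrier comes out 0.7 kcal/mol higher in acetonitrile than in toluene. By charge is meant the IAO charge. The labelled atoms are Si1, O3, C6 and C7, as drawn the silicon, the carbonyl oxygen, the carbonyl carbon and the methylene carbon, and at them Si1-O3 forms, Si1-C7 breaks, C7-C6 rises to a double bond and C6-O3 drops to a single bond. The labelled atoms bear about as much charge, whatever its sign, at the transition state as at the reactant end of the path. Take 100 steps computed alike whose labelled atoms bear about as much charge, signs aside, at the transition state: acetonitrile in the conductor-like model lowers the barrier in 51 of them, leaves it about the same in 33 and raises it in 16; this step is among the 16 with the higher barrier; in SMD acetonitrile raises this step's barrier.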